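`C[C:8]1(C)[CH:7]=[CH:5][CH:4]=[C:1](C(F)F)[S:9]1>>C[C:8](C)=[CH:7]/[CH:5]=[CH:4]\[C:1](C(F)F)=[S:9]`

`CCO[C:1]1=[CH:4][CH:5]=[CH:7][C:8](C)(C)[S:9]1>>CCO[C:1](/[CH:4]=[CH:5]\[CH:7]=[C:8](C)C)=[S:9]`

The pair shown is made of two reactions of a single class: from left to right as drawn, a six-electron ring opening of a 2H-thiopyran, in which the bond from sulfur to the saturated ring carbon breaks, to an open-chain thiocarbonyl compound with a cis middle double bond each time.

The difluoromethyl member has a difluoromethyl group on C1 where the ethoxy member has an ethoxy group, and that is the single change between the two structures. On the left-hand side of each reaction stands a six-membered ring of one sulfur atom and five carbon atoms, with one saturated ring carbon that bears two methyl groups. That carbon is C8, bonded to S9, and C1 is the ring carbon on the other side of S9. On the right-hand side stands an open chain with the thiocarbonyl sulfur S9 on C1 at one end and C8 at the other, now an alkene carbon. In both reactions S9-C8 breaks, and the ring is gone. S9-C1 rises to a double bond, C8-C7 rises to a double bond, and C5-C4 rises to a double bond. C7-C5 drops to a single bond, and C4-C1 drops to a single bond. The changed group sits on C1 on both sides, which places it directly on an atom whose bonds change. On the left-hand side C1 is also next to S9, one end of the bond that breaks, and lies two bonds from C8 through S9.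

The same structures, those optimised at B3LYP-D3(BJ)/def2-SVP, are used at both levels; two reaction energies within 1.0 kcal/mol of each other are too close to call; otherwise the more negative one is named as the lower; either member's reaction energy is a difference between the reactant and the product, each at its lowest located minimum: right-hand side less left-hand side; gas phase and electronic energy are common to the four reaction energies.

At B3LYP-D3(BJ)/def2-SVP, 11.9 kcal/mol is computed as the reaction energy of the difluoromethyl member, -1.3 kcal/mol as that of the ethoxy member, so that the ethoxy member lies 13.2 kcal/mol lower.

At B3LYP-D3(BJ)/def2-TZVP the reaction energy of the difluoromethyl member is 11.5 kcal/mol and that of the ethoxy member -0.9 kcal/mol: the ethoxy member is lower in reaction energy by 12.4 kcal/mol.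

The ethoxy member's reaction energy less the difluoromethyl member's equals the energy of an exchange on paper, in which the ethoxy member's reaction runs forwards and the difluoromethyl member's backwards.

Putting B3LYP-D3(BJ)/def2-TZVP in place of B3LYP-D3(BJ)/def2-SVP shifts the difluoromethyl member's reaction energy by -0.4 kcal/mol and the ethoxy member's by +0.4 kcal/mol; the difference was -13.2 kcal/mol and becomes -12.4 kcal/mol: a change of 0.8 kcal/mol.

For this class the count runs over 263 pairs, which draw on 242 reactions: this change of level shifts a reaction energy by 0.6 kcal/mol and the difference within a pair by 0.4 kcal/mol, median sizes; in eight pairs out of ten the difference changes by at most 0.7 kcal/mol; ranking is possible at B3LYP-D3(BJ)/def2-SVP for 222 pairs: at B3LYP-D3(BJ)/def2-TZVP the ranking comes out the same in 216, opposite in none, too close to call in 6; this pair is part of that count.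

Given a further pair from this class, take the difference at B3LYP-D3(BJ)/def2-TZVP to be its value at B3LYP-D3(BJ)/def2-SVP: within 0.7 kcal/mol of that value eight times out of ten; of the 222 ranked pairs the ranking survives in 216; for a single reaction energy the median shift is 0.6 kcal/mol, above the difference's 0.4 kcal/mol yet under two times that; the counts compare one setting with the other and give no verdict on either level.

In this pair the difference changes by 0.8 kcal/mol, outside the rule's 0.7 kcal/mol; the ranking is the same both times: the ethoxy member lies lower at B3LYP-D3(BJ)/def2-SVP and at B3LYP-D3(BJ)/def2-TZVP.

How often such an estimate holds was counted on some computed cases of the class; for further cases it may hold less often.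

With the geometries unchanged, a better level, ωB97M-V/def2-TZVP, gives reaction energies of +19.0 kcal/mol for the difluoromethyl member and +5.5 kcal/mol for the ethoxy member. In electronic energy the step for the ethoxy member is therefore uphill, not downhill.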